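As drawn in `CC[C:5](C)([C:2]#[CH:3])[CH:6]=O>>CC[C:5](C)=[C:2]=[CH:3][CH:6]=O`, the quaternary carbon C5 of the reactant carries four different groups: an ethyl group, a methyl group, an ethynyl group attached through C2, and a formyl group attached through C6. The ethynyl group ends at C3, which bears one hydrogen and is joined to C2 by a triple bond. C6 bears one hydrogen and a doubly bonded oxygen. What is called its class here: steps of two public data sets, computed anew, whose bonds form, break and change in order between the same elements and in the same pattern as this one's. The reactant is a single molecule, an aldehyde and a terminal alkyne whose two functional groups stand on the same carbon. Reactant and product are isomers, and the step is a rearrangement of that one molecule. Four bonds change, all among C5, C2, C3 and C6. C5-C6 breaks and C6-C3 forms as a new bond, so the formyl group passes from the quaternary carbon to the terminal carbon of the ethynyl group. C5-C2, a single bond in the reactant, rises to a double bond. C3-C2, drawn as a triple bond in the reactant, is drawn as a double bond in the product. At the saddle point the reacting atoms C5, C2, C3 and C6 form a ring of four atoms. C2 carries no group of its own on either side of the reaction. The ethyl and methyl groups take part in none of the bond changes, the carbon-oxygen double bond is drawn unchanged on both sides, and no hydrogen changes its carbon. New in the product is an allene unit running from C5 through C2 to C3: C5 now bears the ethyl and methyl groups, and C3 bears its hydrogen and the formyl group. Electronic energies in the gas phase, barriers from the minimum at the reactant end of the path; both levels on geometries from B3LYP-D3(BJ)/def2-SVP. Between M06-2X/def2-TZVP and ωB97M-V/def2-TZVP this step's barrier moves by +1.6 kcal/mol: from 52.7 kcal/mol to 54.3 kcal/mol. For that change the class's median is +1.2 kcal/mol over 32 steps computed alike; eight of ten lie between -1.4 kcal/mol and +1.7 kcal/mol; this step lies inside that span. What to allow for on a next step of this class computed alike: 2.6 kcal/mol around the barrier at M06-2X/def2-TZVP with the class's median added, as in eight of ten or more of these steps. This step's own sum, 53.9 kcal/mol, misses its barrier at ωB97M-V/def2-TZVP by 0.4 kcal/mol: within the allowance; with nothing added the two barriers lie 1.6 kcal/mol apart; this step is one of the 32 steps counted.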